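The bonds to be made and broken can be read off the atom labels of the reaction as drawn: `F[C:13]1=[CH:9][CH2:5][CH2:1][CH:7]=[CH:12]1.CN1C(=O)[CH:2]=[CH:8]C1=O>>F[c:13]1[cH:9][cH:5][cH:1][cH:7][cH:12]1.CN1C(=O)[CH2:2][CH2:8]C1=O`. As drawn, from left to right, this step is a transfer of two hydrogens from a dihydroarene to an alkene, drawn as one step.

Two bonds form, H5-C2 and H1-C8, and two break, H5-C5 and C1-H1. The molecule that gives up the hydrogens is `F[C:13]1=[CH:9][CH2:5][CH2:1][CH:7]=[CH:12]1`, a six-membered carbon ring with a fluorine on C13. Its two double bonds, C13-C9 and C7-C12, are joined through the single bond C12-C13. The two saturated ring carbons are C5 and C1, bonded to each other, with C5 also joined to C9 and C1 also joined to C7. Each of these two carbons carries two hydrogens as drawn: H5 and one unnamed hydrogen on C5, H1 and one unnamed hydrogen on C1. One hydrogen leaves each of these neighbouring carbons. The fluorine stands on neither of them; C9 lies between C13 and C5.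

The molecule that takes up the hydrogens is `CN1C(=O)[CH:2]=[CH:8]C1=O`, a maleimide with a methyl group on nitrogen. Its five-membered ring holds the nitrogen, two carbonyl carbons, and C2 and C8. The C2-C8 double bond is the alkene, and each of its carbons bears one hydrogen and one carbonyl carbon.

In the products, C2 has gained H5, C8 has gained H1, and C2-C8 drops to a single bond, giving `CN1C(=O)CCC1=O`. The six-membered ring is now a benzene ring, `F[c:13]1[cH:9][cH:5][cH:1][cH:7][cH:12]1`, with the fluorine on C13 and one hydrogen each on C5 and C1.

Geometries from B3LYP-D3(BJ)/def2-SVP; on them electronic energies in the gas phase, barriers from the separated molecules. From B3LYP/def2-SVP to B3LYP-D3(BJ)/def2-SVP this step's barrier goes from 25.8 kcal/mol to 14.8 kcal/mol: by -11.0 kcal/mol. That move has a median of -8.2 kcal/mol in its class (32 steps computed alike) and runs from -10.6 kcal/mol to -5.3 kcal/mol in eight of ten: this step lies under the lower end of that span. For a next step of this class computed alike: add the class's median to the barrier at B3LYP/def2-SVP and allow for 2.9 kcal/mol: in eight of ten or more of these steps the sum lay that near the barrier at B3LYP-D3(BJ)/def2-SVP. On this step itself 25.8 kcal/mol with the median added gives 17.6 kcal/mol, 2.8 kcal/mol from the 14.8 kcal/mol at B3LYP-D3(BJ)/def2-SVP: within that allowance; that allowance is the span's longer side: a step can lie beyond the nearer end of the span and within the allowance; taken as it is, the barrier at B3LYP/def2-SVP misses that at B3LYP-D3(BJ)/def2-SVP by 11.0 kcal/mol; this step is itself among the 32 steps counted. With the geometries unchanged, a better level, ωB97M-V/def2-TZVP, gives this step a barrier of 26.8 kcal/mol.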